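`[cH:1]1cc(cc[c:6]1[C:3]([NH:5][c:7]1c2N(C)CCCc2cc[cH:8]1)=[O:4])-c1ccccc1`

C3 carries the carbonyl oxygen O4 and, through C6, a benzene ring with a phenyl group on the carbon opposite C6, while N5 carries H5 and C7, an aromatic carbon of a benzene ring fused to a saturated nitrogen ring, whose nitrogen bears a methyl group and sits on the aromatic carbon next to C7: `[cH:1]1cc(cc[c:6]1[C:3]([NH:5][c:7]1c2N(C)CCCc2cc[cH:8]1)=[O:4])-c1ccccc1`. What happens here is a rotation around the bond from carbon to nitrogen in an N-aryl amide. The ring nitrogen and its methyl group therefore flank N5 from the neighbouring ring carbon, with C8 and its hydrogen on the other flank of C7, and on the acyl end C1 and its hydrogen neighbour C6. Structures and energies come from OrbMol v2 (a neural network potential). The drawing leaves plenty open, and I want to walk through it in order. Which neighbour on N5 stands on the side of O4 at each end? How far does C3-N5 stretch at the top? Does N5 stay flat there, or does it fold? Do the rings at each end sit still, or do they turn along? And what does the whole trip cost?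

Start with the atoms on the axis. The side of O4 is held by C7 in the form it leaves and by H5 in the form it reaches. At the saddle point the dihedral angle O4-C3-N5-H5 comes to 62°; it is about 180° in the form it leaves and about -15° in the form it reaches. The torsion angle O4-C3-N5-C7 reads -61° at the saddle, against about -5° in the form it leaves and about 170° in the form it reaches. At the saddle point C7 and H5 straddle the carbonyl plane and lean toward O4. At the saddle point C3-N5 measures 1.45 Å; it is 1.36 Å in the form it leaves and 1.38 Å in the form it reaches. The total of the bond angles around N5 goes from 360° in the form it leaves to about 330° at the saddle point and to 360° in the form it reaches. C3-C6 reads 1.49 Å at the saddle, against 1.50 Å in the form it leaves and 1.50 Å in the form it reaches.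

Next come the groups at each end of the amide. C7-N5 turns as well on the way. The departure from flat about C7-N5 passes from about 60° through about 85° in the transition state to about 35°. The departure from flat about C3-C6 moves from about 25° through about 0° at the saddle to about 40°. The potential approximates ωB97M-V/def2-TZVPD.

Now the energies go into the notes. Barriers start from the starting form, as gas-phase electronic energy, save where noted. Climbing to the top takes a 16.0 kcal/mol barrier in electronic energy and carries a free energy barrier of 16.6 kcal/mol at 298 K (low modes treated after Grimme). The path started from one initial conformer. The end lies 3.0 kcal/mol above the start in electronic energy. In free energy at 298 K, the end minus the start is 2.8 kcal/mol. From the top, the reached form sits behind a return barrier of 13.0 kcal/mol in electronic energy. Only one of the two ways over the top was followed.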